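What the forecaster could see was the drawn reaction, `C(C[N:5]([C@@H]1CCCNC1)CC(N1[C@H](C(=O)N)CCC1)=O)C[CH2:8][Br:2]>>C1C[C@@H](C(N)=O)N(C(=O)C[N+:5]2([CH2:8]CCC2)[C@H]2CNCCC2)C1.[Br-:2]`, with the two changing bonds named: N5-C8 forms and C8-Br2 breaks. What it could not see was any number, neither an energy nor a distance nor a bond order. The change drawn is a ring closure in which an amine displaces bromide from its own chain.

In the reactant, N5 carries three carbon substituents: a four-carbon chain with Br2 on C8, a saturated six-membered ring with a nitrogen of its own, and a methylene group joined to an amide carbonyl. The product holds a new five-membered ring with a positive formal charge on its nitrogen, and a bromide anion stands beside it.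

The forecaster reasoned that a neutral molecule would here become a separating cation and anion. The forecaster judged that this separation of charge would be the main source of the barrier. It expected bromide to be a good leaving group and C8 to be open to attack as a primary carbon. It thought N5 a fairly electron-rich amine that the nearby amide carbonyl would weaken slightly. The forecaster thought the four-carbon tether would hold N5 close to C8 at little cost. The forecaster thought the hydrogens on the amide group and on the ring nitrogen could stabilise the departing bromide. It assumed that the reactant might gain from similar contacts. The forecaster concluded that the barrier would stay below that of an unassisted displacement separating charge. It expected charge separation to push the transition state late. It expected C8-Br2 to be strongly stretched there and N5-C8 to be fairly advanced.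

The source of both energies and geometries is a neural network potential named OrbMol v2. Turning to the calculation, gas-phase electronic energy is meant, measured from the reactant-side minimum, unless noted.

The step faces a 28.6 kcal/mol barrier. The blind guess of 21.0 kcal/mol for the barrier came out 7.6 kcal/mol too low. The step as drawn comes with a reaction energy of 7.8 kcal/mol from start to end of the path, with the products together as an ion pair. One starting conformer underlies the barrier.

Now the bonds themselves. The Wiberg bond orders stem from GFN2-xTB. The saddle point has N5-C8 with a bond order of 0.36 at the saddle, beside C8-Br2 with a bond order of 0.51.

Next come the distances. The optimised reactant shows C8-Br2 measuring 1.95 Å at the reactant end, and the saddle point shows a C8-Br2 length of 2.54 Å at the saddle. The forecast of 2.55 Å for C8-Br2 proved 0.01 Å too long. For the new bond of the ring, the product has N5-C8 at 1.54 Å at the path's end, and the saddle point has N5-C8 measuring 2.03 Å at the saddle. The forecast of 2.10 Å for N5-C8 proved 0.07 Å too long. The potential imitates ωB97M-V/def2-TZVPD. The uphill reaction energy belongs to the gas phase. A polar solvent stabilises the ammonium and bromide ions, and there such a ring closure runs downhill.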